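`c1ccc(-c2c[cH:7][cH:11][cH:3][c:6]2[O:1][CH2:8][CH:9]=[CH2:4])nc1`

Notes to self on this one. Oxygen O1 sits on ring carbon C6 and carries an allyl chain: C8 is bound to O1, C9 is bound to C8, and C9 is double-bonded to the terminal C4. C6 has two ring neighbours. One is C3, which bears only a hydrogen; the other bears a pyridyl group.

The step as drawn: `c1ccc(-c2c[cH:7][cH:11][cH:3][c:6]2[O:1][CH2:8][CH:9]=[CH2:4])nc1>>C1=C(c2ccccn2)[C:6](=[O:1])[C@H:3]([CH2:4][CH:9]=[CH2:8])[CH:11]=[CH:7]1`.

C3-C4 forms and O1-C8 breaks. C6-O1 rises to a double bond, and so does C8-C9. C9-C4 drops to a single bond. In the ring, C3-C6 and C3-C11 drop to single bonds, while C11-C7 rises to a double bond. The product keeps its six-membered carbon ring, with C6 now a ketone carbon and C3 a saturated carbon holding the allyl chain through C4. O1, C6, C3, C4, C9 and C8 make up the ring of the saddle point, and its shape here is a boat.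

The step drawn here, read from left to right, is a Claisen-type [3,3]-sigmatropic rearrangement of an allyl vinyl or allyl aryl ether, sulfide or amine.

From the structures alone, what should the climb cost? The forecaster reasoned that the ring had to give up its aromatic stabilization at the saddle point. The forecaster argued that a boat should lie above a chair, with poorer overlap in the breaking and forming bonds. The forecaster judged that both costs should go into the barrier. For the overall energy, the forecaster reasoned that losing the ring's stabilization should roughly cancel the gain from the carbonyl and the new carbon-carbon bond. The forecaster thought that conjugation of the pyridyl group with the new carbonyl system should tip the balance toward the product.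

Now the energies. Unless something else is named, an energy here is an electronic energy at ωB97M-V/def2-TZVP on geometries from B3LYP-D3(BJ)/def2-SVP in the gas phase and a barrier is counted from the reactant at its lowest located minimum. For this saddle point the calculation gives a barrier of 43.1 kcal/mol above the reactant at its lowest located minimum, in electronic energy at ωB97M-V/def2-TZVP//B3LYP-D3(BJ)/def2-SVP in the gas phase. On the height of the climb, the blind forecast of 38.0 kcal/mol for the barrier in electronic energy above the reactant at its lowest located minimum at ωB97M-V/def2-TZVP//B3LYP-D3(BJ)/def2-SVP in the gas phase came out 5.1 kcal/mol too low.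

Same saddle point, other kinds of energy. Zero-point energy brings a barrier of 41.4 kcal/mol above the reactant at its lowest located minimum, in electronic energy with zero-point energy at ωB97M-V/def2-TZVP//B3LYP-D3(BJ)/def2-SVP in the gas phase. Enthalpy gives a barrier of 41.2 kcal/mol above the reactant at its lowest located minimum, in enthalpy at ωB97M-V/def2-TZVP//B3LYP-D3(BJ)/def2-SVP in the gas phase. The free energy of activation is the difference in free energy between the saddle point and the reactant, the quantity that governs the rate of the step. The harmonic treatment yields a barrier of 41.9 kcal/mol above the reactant at its lowest located minimum, in free energy (harmonic, 1 atm) at ωB97M-V/def2-TZVP//B3LYP-D3(BJ)/def2-SVP in the gas phase. Treating the low modes separately yields a barrier of 41.9 kcal/mol above the reactant at its lowest located minimum, in free energy (low modes after Grimme, 1 atm) at ωB97M-V/def2-TZVP//B3LYP-D3(BJ)/def2-SVP in the gas phase. Changing the standard state as well yields a barrier of 41.9 kcal/mol above the reactant at its lowest located minimum, in free energy (low modes after Grimme, 1 M) at ωB97M-V/def2-TZVP//B3LYP-D3(BJ)/def2-SVP in the gas phase.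

Now keep the structures and change the method. Level after level on the same structures (the saddle point and the minima on both sides, from B3LYP-D3(BJ)/def2-SVP), the barrier in electronic energy above the reactant at its lowest located minimum in the gas phase reads 34.5 kcal/mol at B3LYP-D3(BJ)/def2-SVP, 32.9 kcal/mol at B3LYP-D3(BJ)/6-31G(d), 37.6 kcal/mol at PBE0-D3(BJ)/def2-TZVP, 42.6 kcal/mol at ωB97X-D/def2-TZVP and 43.1 kcal/mol at ωB97M-V/def2-TZVP. Counted against the geometry's own level, going from B3LYP-D3(BJ)/def2-SVP to B3LYP-D3(BJ)/6-31G(d)//B3LYP-D3(BJ)/def2-SVP, in electronic energy in the gas phase, lowers the barrier, counted from the reactant at its lowest located minimum, by 1.6 kcal/mol. Likewise, going from B3LYP-D3(BJ)/def2-SVP to PBE0-D3(BJ)/def2-TZVP//B3LYP-D3(BJ)/def2-SVP, in electronic energy in the gas phase, raises the barrier, counted from the reactant at its lowest located minimum, by 3.1 kcal/mol. And going from B3LYP-D3(BJ)/def2-SVP to ωB97X-D/def2-TZVP//B3LYP-D3(BJ)/def2-SVP, in electronic energy in the gas phase, raises the barrier, counted from the reactant at its lowest located minimum, by 8.1 kcal/mol.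

Last, where the step leads. The step closes with a reaction energy that comes to 8.2 kcal/mol between the minima at the two ends of the path, in electronic energy at ωB97M-V/def2-TZVP//B3LYP-D3(BJ)/def2-SVP in the gas phase. The geometry level records a reaction energy that comes to 8.7 kcal/mol between the minima at the two ends of the path, in electronic energy at B3LYP-D3(BJ)/def2-SVP in the gas phase. The two species show a reaction energy that comes to 8.2 kcal/mol between the reactant and the product, each at its lowest located minimum, in electronic energy at ωB97M-V/def2-TZVP//B3LYP-D3(BJ)/def2-SVP in the gas phase. The blind forecast of -3.0 kcal/mol for the reaction energy in electronic energy between the reactant and the product, each at its lowest located minimum at ωB97M-V/def2-TZVP//B3LYP-D3(BJ)/def2-SVP in the gas phase came out 11.2 kcal/mol too low.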